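The new bonds in `CC(=O)/[CH:6]=[N+:8](\C)[CH2-:3].C[C:7](C=O)=[CH2:5]>>CC(=O)[C@@H:6]1[N:8](C)[CH2:3][C@:7](C)(C=O)[CH2:5]1` are C6-C5 and C3-C7. No drawn bond has to break outright. The step drawn here, read from left to right, is a 1,3-dipolar cycloaddition of an azomethine ylide to an alkene. C5-C7 drops to a single bond, and so does C6-N8. C5 is the methylene end of the alkene, and C7 is its other carbon, which bears a methyl group and a formyl group. In the dipole, C6 bears one hydrogen and an acetyl group and is drawn double-bonded to N8; N8 carries a methyl group and the formal positive charge, and C3 is the methylene carbon with the formal negative charge. C6 and C3 are thus the two ends of the dipole, with N8 as its middle atom, and C5 and C7 are the two carbons that join them.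

The product as drawn holds a five-membered ring with one nitrogen atom. Read round that ring, the atoms run N8, C3, C7, C5, C6. In the product, N8 is a neutral ring nitrogen bound to C3, C6 and its methyl group. Both carbonyl groups are drawn alike on the two sides. The transition state of this step is endo, with the formyl group as the reference group. What the drawing leaves open is the path between the two sides.

For the energies below, here the level is B3LYP-D3(BJ)/def2-SVP in the gas phase, energies are told in electronic energy and a barrier is measured from the complex of the two partners, save where something else is named. For the changing bonds, the charges are IAO charges and the bond orders are of Wiberg's kind, in the IAO basis.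

Taking the atom pairs C6 with C5 and C3 with C7, 26% into the stretch of the path in which the bonds change, the electronic energy at B3LYP-D3(BJ)/def2-SVP in the gas phase stands at 3.5 kcal/mol above the complex of the two partners; C6-C5 is 2.32 Å long (bond order 0.28), C3-C7 is 2.55 Å long (0.16). Where does the transition state lie? The transition state lies at 34% of the stretch of the path in which the bonds change. How high is that point? In the calculation, the saddle point carries a barrier of 3.7 kcal/mol in electronic energy above the complex of the two partners at B3LYP-D3(BJ)/def2-SVP in the gas phase. Beside it stands a barrier of 4.8 kcal/mol in electronic energy above the complex of the two partners at ωB97M-V/def2-TZVP//B3LYP-D3(BJ)/def2-SVP in the gas phase. How far along their way are the forming bonds at this transition state? Early or late is judged here by the bond orders: on average the two forming bonds have come 27% of their way at the transition state (early under 40%, late over 60%), which makes it early; the place on the way, in per cent of the stretch, is a second measure. Along the path the bonds change in one stage.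

The atoms to read are then once more those of C6-C5 and C3-C7: 99% into the stretch of the path in which the bonds change, the electronic energy at B3LYP-D3(BJ)/def2-SVP in the gas phase stands at 29.1 kcal/mol below the complex of the two partners; C6-C5 is 1.58 Å long (bond order 0.94), C3-C7 is 1.68 Å long (0.86). The point at 99% of that stretch is not the path's end: its energy stands 6.8 kcal/mol above the minimum at the product end of the path. For the step, the calculation gives a reaction energy that comes to -35.9 kcal/mol in electronic energy between the minima at the two ends of the path at B3LYP-D3(BJ)/def2-SVP in the gas phase. For steps of this kind the more reliable ωB97M-V/def2-TZVP puts the reaction energy about 9 kcal/mol lower than B3LYP-D3(BJ)/def2-SVP does, which would make it about -45 kcal/mol for this step.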